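`C[C:4](=[CH2:6])[O:7][CH2:1]/[CH:2]=[CH:8]/c1ccc(Cl)cc1`

On seeing the structures, the forecaster thought of the six atoms that run as one chain from C6 through C4, O7, C1 and C2 to C8. The reaction as drawn is `C[C:4](=[CH2:6])[O:7][CH2:1]/[CH:2]=[CH:8]/c1ccc(Cl)cc1>>C[C:4]([CH2:6][C@H:8](c1ccc(Cl)cc1)[CH:2]=[CH2:1])=[O:7]`. As drawn, from left to right, this step is a Claisen-type [3,3]-sigmatropic rearrangement of an allyl vinyl or allyl aryl ether, sulfide or amine. C4 bears the methyl group, C8 bears the chlorophenyl group, and C6 is the methylene end of the double bond to C4. O7-C1 breaks and C6-C8 forms. C4-O7 and C1-C2 each rise to a double bond, while C6-C4 and C2-C8 each drop to a single bond.

The forecaster reasoned that the methyl on C4 would push electron density into the developing carbonyl and bring the barrier down somewhat, measured against a bare enol ether. The chlorophenyl group was expected to lose its conjugation with C2-C8 in the product. That same group was also expected to spread partial radical or cationic character at C8 into the ring and so ease the transition state itself. The forecaster judged that the net barrier would be similar to that of a simple allyl vinyl ether, or slightly below it.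

For the geometry, the forecaster pictured a six-membered cyclic transition state with O7-C1 stretched well past its equilibrium length and C6-C8 still long. It reasoned that the aryl group on C8 would push the transition state toward more dissociative character, with the forming bond longer than usual. The forecaster concluded that breaking would be partly advanced and forming roughly partway done, so that the transition state would lie centrally between reactant and product.

Now to the calculation, and first to the energy. The setting, unless another is named: electronic energy, ωB97M-V/def2-TZVP//B3LYP-D3(BJ)/def2-SVP, the gas phase, with a barrier measured from the reactant at its lowest located minimum. The climb to the saddle point comes out as a barrier that comes to 32.7 kcal/mol above the reactant at its lowest located minimum, in electronic energy at ωB97M-V/def2-TZVP//B3LYP-D3(BJ)/def2-SVP in the gas phase. The blind forecast of 27.0 kcal/mol for the barrier in electronic energy above the reactant at its lowest located minimum at ωB97M-V/def2-TZVP//B3LYP-D3(BJ)/def2-SVP in the gas phase came out 5.7 kcal/mol too low. Over the whole step the calculation shows a reaction energy that comes to -17.3 kcal/mol between the reactant and the product, each at its lowest located minimum, in electronic energy at ωB97M-V/def2-TZVP//B3LYP-D3(BJ)/def2-SVP in the gas phase.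

Next comes the bond that breaks, which starts from an O7-C1 distance of 1.42 Å at the reactant end of the path. The optimised saddle point has an O7-C1 distance of 1.97 Å at the transition state. The forecast of 1.95 Å for O7-C1 came out 0.02 Å too short, which counts as a hit. The new bond stands at a C6-C8 distance of 2.37 Å. The forecast of 2.30 Å for C6-C8 came out 0.07 Å too short, which counts as a hit. The path ends with a C6-C8 distance of 1.55 Å at the product end of the path.

How far have the bonds come at the saddle point? By bond order is meant the Wiberg bond order in the IAO basis, by charge the IAO charge, at B3LYP-D3(BJ)/def2-SVP. The two bonds that form and break stand at C6-C8 with a bond order of 0.30 at the transition state and O7-C1 with a bond order of 0.39. The saddle point also has C4-O7 with a bond order of 1.38 and C1-C2 with a bond order of 1.44. On the other side of the shift stand C6-C4 with a bond order of 1.47 and C2-C8 with a bond order of 1.45. Across the breaking bond, O7 carries -0.35 e on O7 at the reactant end of the path and -0.43 e on O7 at the transition state. Its partner C1 carries -0.04 e on C1 at the reactant end of the path and -0.13 e on C1 at the transition state.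

C6-C8 has made 31% of its change in bond order, and O7-C1 has made 58% of its change in bond order. At the transition state, C6-C8 is less advanced than O7-C1. On average the two forming and breaking bonds stand at 45% of their change in bond order at the transition state. The same structure has a synchronicity of 0.69 at the transition state. Along the path the bonds change in one stage. The blind forecast that the transition state would be central holds: this is a central transition state.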